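`C1CC([C@@H:9]([C:7]#[CH:8])[O:6][CH:3]=[CH2:5])C1`

The ring in which the bonds change at the saddle point of this step has six atoms, C5, C3, O6, C9, C7 and C8, and the reaction as drawn is `C1CC([C@@H:9]([C:7]#[CH:8])[O:6][CH:3]=[CH2:5])C1>>C1CC([CH:9]=[C:7]=[CH:8][CH2:5][CH:3]=[O:6])C1`. In the reactant, `[CH:8]#[C:7][C@@H:9]([O:6][CH:3]=[CH2:5])C1CCC1`, these six atoms form an open chain. C5 is the terminal methylene carbon of a vinyl group, C3 is the vinyl carbon that carries O6, and O6 is the ether oxygen that links this group to C9. C9 is a stereocentre as drawn: it bears one hydrogen, the cyclobutyl group, O6 and C7. C7 and C8 are the two carbons of a terminal alkyne, with C8 at the end of the chain.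

The two ends of the chain, C5 and C8, are the atoms that meet: C5-C8 is the new bond. O6-C9 breaks in the same step, and the ether link is lost. The remaining changes can be read off by counting the bonds at each atom. O6 keeps C3 as its only neighbour, so C3-O6 rises to a double bond and C5-C3 drops to a single bond. C9 has lost its oxygen, and C9-C7 rises to a double bond. C7-C8 drops from a triple bond to a double bond, which places C7 between two double bonds. The product, `[O:6]=[CH:3][CH2:5][CH:8]=[C:7]=[CH:9]C1CCC1`, is an aldehyde with C3 as its carbonyl carbon, joined through the methylene carbon C5 to an allene made up of C8, C7 and C9. No hydrogen moves: C3, C5, C8 and C9 carry the same number of hydrogens on both sides of the arrow. The cyclobutyl group stands on C9 throughout, and none of the bonds of its four-membered ring is among those that change.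

No structure was relaxed in a solvent: each number there rests on single points at the gas-phase geometries and is set against the gas phase; energies are electronic, at B3LYP-D3(BJ)/def2-SVP, the barrier counted from the minimum at the reactant end of the path; 0.5 kcal/mol or less counts as about the same. This step has a barrier of 25.1 kcal/mol in the gas phase. For acetonitrile, the conductor-like model raises the barrier by 0.1 kcal/mol; SMD lowers it by 0.4 kcal/mol: both count as about the same as in the gas phase. For toluene, the conductor-like model raises the barrier by 0.1 kcal/mol; SMD lowers it by 0.7 kcal/mol: the first counts as about the same as in the gas phase. Between the two solvents in the conductor-like model the barrier differs by 0.0 kcal/mol, which counts as about the same. Charges are IAO charges. The labelled atoms are the two vinyl carbons C3 and C5, the oxygen O6, the alkyne carbons C7 and C8 and the carbon C9 that carries the cyclobutyl group, and at them C5-C8 forms, O6-C9 breaks, C3-O6 and C9-C7 rise to double bonds, C5-C3 drops to a single bond and C7-C8 drops to a double bond. At the transition state the labelled atoms bear about as much charge, signs aside, as at the reactant end of the path. In every 100 steps computed alike whose labelled atoms bear about as much charge, signs aside, at the transition state, acetonitrile in the conductor-like model lowers the barrier in 51, raises it in 16 and leaves it about the same in 33: this step belongs to the 33 with about the same barrier; in SMD acetonitrile leaves this step's barrier about the same.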